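Bonds to make and bonds to break, read off the labels in `C[S:8]C1CC1.N#Cc1cccc([C:7](=[O:2])[O:1][OH:6])c1>>C[S@:8](C1CC1)=[O:6].N#Cc1cccc([C:7]([OH:2])=[O:1])c1`: S8-O6 and H6-O2 are made, O6-H6 and O6-O1 are broken. The step drawn here, read from left to right, is an oxidation of a sulfide or thiophene at sulfur by a peracid.

The sulfide is a small molecule with two groups on its sulfur, a methyl group and a cyclopropyl group. The cyclopropyl ring has three carbons. S8 is bonded to two carbons and carries no oxygen on the left of the arrow. The other molecule is a peroxy acid built on a benzene ring. That ring carries the cyano group and, meta to it, the carbon C7. C7 has a double bond to O2 and a single bond to O1. O1 is bonded to O6, and O6 carries H6, which makes O6 the outer oxygen of the peroxy group. O6 is the oxygen that the sulfide receives. Its two old bonds are both lost, O6-O1 and O6-H6, and H6 stays within the acid half of the system, on O2. O1-C7 rises to a double bond and C7-O2 drops to a single bond. On the right of the arrow stand a sulfoxide, with S8 now bearing O6 beside its methyl and cyclopropyl groups and drawn with a defined configuration at sulfur, and a carboxylic acid, with O1 as its carbonyl oxygen and O2 as its hydroxyl oxygen. The cyano group appears unchanged.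

Electronic energies in the gas phase, barriers from the complex of the two partners; both levels on geometries from B3LYP-D3(BJ)/def2-SVP. A complex of the two molecules lies 10.5 kcal/mol below them at B3LYP-D3(BJ)/def2-SVP, and the saddle point 0.9 kcal/mol below them: counted from the separated molecules the barrier would be negative, so the barriers here count from the complex. The depth of the complex is no sharp number here: in a double-zeta basis close partners borrow each other's basis functions, and that lowers both the complex and the transition state by a few kcal/mol against the separated molecules. 9.6 kcal/mol at B3LYP-D3(BJ)/def2-SVP, 16.7 kcal/mol at ωB97M-V/def2-TZVP: this step's barrier moves by +7.1 kcal/mol between the two. Its class, 75 steps computed alike, has a median of +6.7 kcal/mol for that change, with eight of ten from +6.0 kcal/mol to +8.0 kcal/mol: this step lies inside that span. For a next step of this class computed alike: add the class's median to the barrier at B3LYP-D3(BJ)/def2-SVP and allow for 1.3 kcal/mol: in eight of ten or more of these steps the sum lay that near the barrier at ωB97M-V/def2-TZVP. This step's own sum, 16.3 kcal/mol, misses its barrier at ωB97M-V/def2-TZVP by 0.4 kcal/mol: within the allowance; without the median added the miss is 7.1 kcal/mol; this step is itself among the 75 steps counted.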